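The first thought on seeing `O=[C:2]1[CH2:3][C@@:8](c2ccoc2)(C(F)(F)F)[O:7]1>>O=[C:2]=[CH2:3].FC(F)(F)[C:8](c1ccoc1)=[O:7]` goes to the four-membered lactone ring on the left of the arrow. The step drawn here, read from left to right, is a [2+2] cycloreversion of a beta-lactone to a ketene and a carbonyl compound. Walking round the ring, one meets the carbonyl carbon C2, the methylene carbon C3, the carbon C8 and the ring oxygen O7. C2 also carries the exocyclic oxygen, which stays doubly bonded to it on both sides of the arrow, and C3 keeps its two hydrogens and becomes the methylene end of the ketene. C8 bears a furyl ring and a trifluoromethyl group, and the drawing marks it as a stereocentre; in the carbonyl compound on the right that carbon is a stereocentre no longer. C3-C8 and O7-C2 break, C3-C2 rises to a double bond and C8-O7 rises to a double bond, so one molecule on the left gives two on the right.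

The forecaster reasoned that the forward addition would begin with the carbonyl oxygen adding to the central ketene carbon. Read backwards, C3-C8 should then lengthen sooner and O7-C2 should lag behind. The forecaster expected positive charge to build on C8 as C3-C8 stretched, and negative charge should gather around C3 and the carbonyl oxygen. The furyl ring should donate into the developing cationic centre, and the trifluoromethyl group should pull electron density away from it. The forecaster concluded that these two effects would partly cancel, so the barrier should be that of an unactivated lactone and should show no strong lowering. Forming a ketene should be costly, and the forecaster judged that the whole step would be uphill. For the geometry the forecaster pictured C3-C8 well stretched at the transition state and O7-C2 only modestly stretched. The forecaster inferred that one bond would be largely broken, while the other would only be beginning to break. The forecaster concluded that the transition state would be central and would lie midway between reactant and products.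

The calculation joins the two sides through a structure with a single imaginary frequency of 445i cm-1, and the path runs in one stage. The level is ωB97M-V/def2-TZVP//B3LYP-D3(BJ)/def2-SVP in the gas phase and the energies are given in electronic energy, unless something else is named; a barrier is counted from the reactant at its lowest located minimum. The arrow spans a reaction energy of 30.5 kcal/mol in electronic energy between the separate, relaxed molecules of the two sides at ωB97M-V/def2-TZVP//B3LYP-D3(BJ)/def2-SVP in the gas phase. The surroundings are one probe of the barrier. Going from the gas phase to the SMD (solvation model based on density) continuum model of acetonitrile at B3LYP-D3(BJ)/def2-SVP, in electronic energy, raises the barrier, counted from the reactant at its lowest located minimum, by 2.4 kcal/mol. For a second solvent, going from the gas phase to the SMD (solvation model based on density) continuum model of toluene at B3LYP-D3(BJ)/def2-SVP, in electronic energy, raises the barrier, counted from the reactant at its lowest located minimum, by 1.3 kcal/mol. The choice of functional and basis set is the other probe. With the saddle point and the minima on both sides kept as optimised at B3LYP-D3(BJ)/def2-SVP, the barrier in electronic energy above the reactant at its lowest located minimum in the gas phase comes to 50.8 kcal/mol at B3LYP-D3(BJ)/def2-SVP, 50.1 kcal/mol at B3LYP-D3(BJ)/6-31G(d), 58.6 kcal/mol at M06-2X/6-31G(d), 57.2 kcal/mol at PBE0-D3(BJ)/def2-SVP and 58.0 kcal/mol at ωB97M-V/def2-TZVP. The blind forecast of 52.0 kcal/mol for the barrier in electronic energy above the reactant at its lowest located minimum at ωB97M-V/def2-TZVP//B3LYP-D3(BJ)/def2-SVP in the gas phase lies 6.0 kcal/mol under the calculated value.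

The geometry at the top of the climb is the next question. The carbon-carbon bond of the ring is traced from a C3-C8 distance of 1.55 Å at the reactant end of the path to a C3-C8 distance of 2.36 Å at the transition state. The forecast of 2.20 Å for C3-C8 is 0.16 Å shorter than the calculated value. The carbon-oxygen bond of the ring, traced the same way, runs from an O7-C2 distance of 1.38 Å at the reactant end of the path to an O7-C2 distance of 1.69 Å at the transition state. The forecast of 1.85 Å for O7-C2 is 0.16 Å longer than the calculated value.

Distances are one measure of change, and bond orders are a second. By bond order is meant the Wiberg bond order in the IAO basis, by charge the IAO charge, at B3LYP-D3(BJ)/def2-SVP. For the breaking pair, the bond order of C3-C8 at the transition state, 0.30, is smaller than that of O7-C2, 0.52. The two ring bonds on their way to double bonds carry a C3-C2 bond order of 1.37 at the transition state and a C8-O7 bond order of 1.27. C3-C8 makes up 31% of the stretching of the two breaking bonds in the imaginary mode, and O7-C2 makes up 69% of the stretching of the two breaking bonds in the imaginary mode. C3-C8 stands at 69% of its change in bond order at the transition state, and O7-C2 stands at 49% of its change in bond order. The two breaking bonds share a synchronicity of 0.83 at the transition state. On average the two breaking bonds stand at 59% of their change in bond order at the transition state. The position along the path is the remaining question: the blind forecast that the transition state would be central holds: the transition state is central.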